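`CC(=O)OC[C:7]#[C:1][C:5]1([O:6][S:4]C)CCC1`

We need to make C7-S4 and break C5-O6, and we draw the whole change on the board: `CC(=O)OC[C:7]#[C:1][C:5]1([O:6][S:4]C)CCC1>>CC(=O)OC[C:7]([S@@:4](C)=[O:6])=[C:1]=[C:5]1CCC1`. As drawn, from left to right, this step is a [2,3]-sigmatropic rearrangement of a propargylic sulfenate to an allenyl sulfoxide.

Let us walk along the left-hand structure. C5 belongs to a four-membered carbon ring and carries O6. O6 carries S4, and S4 carries a methyl group. C5 is also joined to C1, and C1 is triple-bonded to C7, which bears the methylene group that holds the ester. Now the right-hand structure. S4 is bonded to C7, to its methyl group and to O6. O6-S4 rises to a double bond. C1-C5 rises to a double bond. C7-C1 is drawn triple on the left and double on the right. At the transition state the reacting atoms form a ring of five atoms: C7, C1, C5, O6 and S4.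

What is open on the board? How high is this saddle point? From which minimum do we count it? How far does the number move when we keep the geometries and change the level of theory, and how far when we change the medium? And where does the step end?

We need a convention for the count: unless something else is named, barriers are counted from the reactant at its lowest located minimum and given in electronic energy, in the gas phase, at ωB97M-V/def2-TZVP//B3LYP-D3(BJ)/def2-SVP. For this saddle point the calculation gives a 20.6 kcal/mol barrier at ωB97M-V/def2-TZVP//B3LYP-D3(BJ)/def2-SVP in the gas phase, in electronic energy, above the reactant at its lowest located minimum.

The path also has a minimum at its reactant end, a starting point of its own. Counting from there, we write down a 20.6 kcal/mol barrier at ωB97M-V/def2-TZVP//B3LYP-D3(BJ)/def2-SVP in the gas phase, in electronic energy, above the minimum at the reactant end of the path.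

Next we hold the structures still and change the way the energy is evaluated. On one line of the board, with the saddle point and the minima on both sides kept as optimised at B3LYP-D3(BJ)/def2-SVP, the barrier in electronic energy above the reactant at its lowest located minimum in the gas phase comes to 21.1 kcal/mol at B3LYP-D3(BJ)/def2-SVP, 19.4 kcal/mol at B3LYP-D3(BJ)/6-31G(d), 20.5 kcal/mol at PBE0-D3(BJ)/def2-SVP, 26.0 kcal/mol at ωB97X-D/def2-SVP and 20.6 kcal/mol at ωB97M-V/def2-TZVP. Now we take the shifts against the level of the geometry, one at a time. In electronic energy in the gas phase, the change from B3LYP-D3(BJ)/def2-SVP to B3LYP-D3(BJ)/6-31G(d)//B3LYP-D3(BJ)/def2-SVP lowers the barrier, counted from the reactant at its lowest located minimum, by 1.7 kcal/mol. Then, in electronic energy in the gas phase, the change from B3LYP-D3(BJ)/def2-SVP to PBE0-D3(BJ)/def2-SVP//B3LYP-D3(BJ)/def2-SVP moves the barrier, counted from the reactant at its lowest located minimum, by 0.6 kcal/mol: the two values count as about the same. The last entry on this line: in electronic energy in the gas phase, the change from B3LYP-D3(BJ)/def2-SVP to ωB97X-D/def2-SVP//B3LYP-D3(BJ)/def2-SVP raises the barrier, counted from the reactant at its lowest located minimum, by 4.9 kcal/mol.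

What does the medium do to the climb? We try one solvent with two continuum models: at B3LYP-D3(BJ)/def2-SVP, in electronic energy, a conductor-like polarizable continuum model of acetonitrile in place of the gas phase moves the barrier, counted from the reactant at its lowest located minimum, by 0.0 kcal/mol: the two values count as about the same, and at B3LYP-D3(BJ)/def2-SVP, in electronic energy, the SMD (solvation model based on density) continuum model of acetonitrile in place of the gas phase moves the barrier, counted from the reactant at its lowest located minimum, by 0.4 kcal/mol: the two values count as about the same. A second solvent gets the same two treatments: at B3LYP-D3(BJ)/def2-SVP, in electronic energy, a conductor-like polarizable continuum model of toluene in place of the gas phase moves the barrier, counted from the reactant at its lowest located minimum, by 0.0 kcal/mol: the two values count as about the same, and at B3LYP-D3(BJ)/def2-SVP, in electronic energy, the SMD (solvation model based on density) continuum model of toluene in place of the gas phase moves the barrier, counted from the reactant at its lowest located minimum, by 0.0 kcal/mol: the two values count as about the same.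

Now we go to the end of the path, the allenyl sulfoxide `CC(=O)OCC(=C=C1CCC1)[S@@](C)=O`. The step has a 9.9 kcal/mol reaction energy at B3LYP-D3(BJ)/def2-SVP in the gas phase, in electronic energy, between the minima at the two ends of the path. The step has a 2.6 kcal/mol reaction energy at ωB97M-V/def2-TZVP//B3LYP-D3(BJ)/def2-SVP in the gas phase, in electronic energy, between the minima at the two ends of the path. By experiment this kind of rearrangement runs downhill, even where a calculation makes it uphill: in solution, propargylic sulfenates as a rule turn wholly into the allenyl sulfoxides.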